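The forecaster could see the structures, the bonds that change, the level, the medium and the question. It saw no number of the calculation. I stand where it stood. The drawing I start from is `N#Cc1cccc(-c2cc[c:7]([N:8]=[N+:4]=[N-:2])[n:9]c2)c1>>N#Cc1cccc(-c2cc[c:7]3[n:8][n:4][n:2][n:9]3c2)c1`.

The step drawn here, read from left to right, is an azide-tetrazole ring closure.

I read the left side. N9 sits in the pyridine ring. C7 is its ring neighbour and carries the azide chain. That chain runs N8, N4, N2, with N2 at the open end. N4 bears the formal plus charge and N2 the formal minus. A cyanophenyl group stands on the ring carbon across from C7. Now the right side. N9 is bonded to N2, so the chain ends on the ring nitrogen. The product has a new five-membered ring fused to the pyridine. One bond forms, N9-N2. No bond breaks. That much the drawing settles. I still want three things: how high the climb is, how long the new bond is at the saddle point, and where that saddle point lies on the path.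

Now the forecaster's route. The forecaster pictured the lone pair on N9 attacking N2 as the azide bends. It reasoned that the main cost would be bending the linear azide and disturbing the pyridine ring. The forecaster thought the cyanophenyl group would pull a little density away from N9. It reasoned that the same pull would make the azide a slightly better target. The forecaster concluded that the two effects would largely cancel. A barrier close to that of the bare parent azidopyridine was what it expected. From that the forecaster inferred a figure for the free-energy barrier. The forecaster expected N9-N2 to stay long at the saddle point, since the azide would need to bend considerably to reach real covalency. It judged that the length would lie between the nonbonded separation in the open azide and the final ring bond. It concluded that the transition state would be central.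

Now I turn to the calculation. Unless something else is named, an energy here is a free energy (harmonic, 1 M) at ωB97M-V/def2-TZVP on geometries from B3LYP-D3(BJ)/def2-SVP in the gas phase, and a barrier is counted from the reactant at its lowest located minimum.

I take the two ends of the step. Between them stands a -1.4 kcal/mol reaction energy in free energy (harmonic, 1 M) between the separate, relaxed molecules of the two sides at ωB97M-V/def2-TZVP//B3LYP-D3(BJ)/def2-SVP in the gas phase.

Then the climb. Keeping the structures of the saddle point and of the minima on both sides as B3LYP-D3(BJ)/def2-SVP gave them, the barrier in free energy (harmonic, 1 M) above the reactant at its lowest located minimum in the gas phase is 21.4 kcal/mol at B3LYP-D3(BJ)/def2-SVP, 24.4 kcal/mol at M06-2X/def2-TZVP, 21.6 kcal/mol at PBE0-D3(BJ)/def2-SVP, 21.8 kcal/mol at ωB97X-D/6-311+G(d,p) and 20.9 kcal/mol at ωB97M-V/def2-TZVP. The blind forecast of 24.0 kcal/mol for the barrier in free energy (harmonic, 1 M) above the reactant at its lowest located minimum at ωB97M-V/def2-TZVP//B3LYP-D3(BJ)/def2-SVP in the gas phase came out 3.1 kcal/mol too high.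

The forming bond is my next question. I begin from the closed ring, which has N9-N2 at 1.35 Å at the product end of the path. Back along the path, the calculation has N9-N2 at 1.97 Å at the transition state. The forecast of 2.05 Å for N9-N2 came out 0.08 Å too long, which counts as a hit.

Now I look at the electrons. Bond orders are Wiberg bond orders in the IAO basis and charges are IAO charges, at B3LYP-D3(BJ)/def2-SVP.

I take the two atoms that meet, one at a time. The calculation places -0.31 e on N9 at the reactant end of the path and -0.17 e on N9 at the transition state. Its partner carries -0.12 e on N2 at the reactant end of the path and -0.07 e on N2 at the transition state.

Last comes the look of the saddle point. The bonds there read N9-N2 with a bond order of 0.46, C7-N8 with a bond order of 1.20 and N4-N2 with a bond order of 2.09. Along the path the bonds change in one stage. N9-N2 stands at 38% of its change in bond order at the transition state. The blind forecast that the transition state would be central does not hold: the saddle point is early.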